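`C[C:6](=N)[CH3:8].N[NH:7]N`

A ring of four atoms, C6, C8, H7 and N7, is where the bonds change at the saddle point of this reaction: `C[C:6](=N)[CH3:8].N[NH:7]N>>[H]/N=[C:6](/C)[N:7](N)N.[CH4:8]`. The steps classed with this one are steps that start from two molecules, taken from a public data set and computed anew; they share one pattern of bonds with it: a carbon-hydrogen bond forms, a carbon-nitrogen bond forms, a carbon-carbon bond breaks and a hydrogen-nitrogen bond breaks. Of a structure only the changing bonds, and which of them have an atom in common, decide on membership; 10 non-hydrogen atoms is the largest member's size. The molecule `C[C:6]([CH3:8])=N` is the imine of acetone: its central carbon, C6, is double-bonded to a nitrogen that bears one hydrogen, and it carries two methyl groups, one of them labelled C8. C8 bears three hydrogens and has C6 as its one carbon neighbour. The molecule `N[NH:7]N` is triazane, an open chain of three nitrogens joined by single bonds. N7 is the middle atom of that chain and bears H7 and two amino groups. Both molecules are neutral as drawn. In the imine, C8-C6 breaks, and C8-H7 forms with the hydrogen that N7 held. In triazane, N7-H7 breaks, and C6-N7 forms, joining the middle nitrogen to the central carbon of the imine. Two molecules result. The new carbon-nitrogen bond gives `[H]/N=[C:6](/C)[N:7](N)N`, in which C6 bears the imine nitrogen, the second methyl group and N7, and N7 bears C6 and two amino groups. The new carbon-hydrogen bond gives `[CH4:8]`, methane, in which C8 bears four hydrogens. The two barriers are taken from the separated molecules; one level serves throughout, B3LYP-D3(BJ)/def2-SVP, for geometries and harmonic frequencies too; free energies are for ideal gases at 1 atm each, 298.15 K; in this class two molecules meet at the saddle point. The Gibbs free energy of activation is the electronic barrier plus the changes in zero-point energy and thermal enthalpy, plus the entropy term, which is minus the temperature times the change in entropy. For this step the calculation gives 67.5 kcal/mol in electronic energy and 77.8 kcal/mol in free energy: its correction is +10.3 kcal/mol. Two molecules become one unit at the saddle point, so free motion turns into vibration: the entropy term alone comes to +12.8 kcal/mol. Over 88 counted steps of the class: a median correction of +9.7 kcal/mol, +8.3 kcal/mol to +11.2 kcal/mol for four in five; this step's correction lies inside that range. To estimate a further step of this class, add 9.7 kcal/mol to its electronic barrier and expect to be within 1.5 kcal/mol, as for at least four in five counted steps. The rule's answer for this step is 77.2 kcal/mol, the calculated barrier 77.8 kcal/mol; they part by 0.6 kcal/mol: inside the margin. B3LYP-D3(BJ)/def2-SVP puts this step's electronic barrier too low: on the same geometries ωB97M-V/def2-TZVP gives 74.7 kcal/mol.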